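Student: How high is the barrier when `[H]/N=C(\N)CC(C)N` splits into propene and guanidine, and what does the saddle point look like?

Tutor: Let me begin with a forecaster who saw only the drawn structures. The forecaster pictured a tight ring of four reacting atoms with poor orbital overlap, and it reasoned that a rearrangement of this kind should be costly. The forecaster mistakenly thought that the amidine carbon would be strongly electrophilic (in a neutral amidine like this it is only weakly so), and inferred that attack by the lone pair of the amine nitrogen should be favourable. It reasoned that this attack could begin while the old carbon-nitrogen bond had given way only in part. The forecaster argued that the three nitrogens of the product would spread out the positive character left at that carbon, and it expected this to pull the barrier below that of a bare alkyl shift of the same kind. For the geometry the forecaster expected the new carbon-nitrogen bond to be fairly well formed and the old one to be clearly stretched. With one bond largely made and the other partly broken, the forecaster concluded that the transition state should be central.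

Now read the structures yourself. The labelled reaction is `[H]/N=[C:8](\N)[CH2:9][CH:5](C)[NH2:3]>>C[CH:5]=[CH2:9].N=[C:8](N)[NH2:3]`. In the reactant, N3 is the amine nitrogen on C5, C5 is bonded to the methylene carbon C9, and C9 is bonded to the amidine carbon C8. Between reactant and products, C8-N3 forms, C9-C8 breaks and C5-N3 breaks. C5-C9 rises to a double bond, the one drawn in propene. No hydrogen changes its place, and the reacting atoms N3, C5, C9 and C8 make up a ring of four at the saddle point.

For the geometry of that ring the calculation gives 1.52 Å for C8-N3 and 2.21 Å for C9-C8 and 1.73 Å for C5-N3 at the transition state. A word on definitions comes next: bond orders are Wiberg bond orders in the IAO basis and charges are IAO charges, at B3LYP-D3(BJ)/def2-SVP on the data set's geometries. On how much each bond has changed: C8-N3 stands at 76% of its change in bond order at the transition state, and C5-N3 stands at 38% of its change in bond order. For the carbon-carbon bond that breaks, C9-C8 stands at 68% of its change in bond order. The two carbon-nitrogen bonds can be set side by side: C8-N3 is further along than C5-N3 at the transition state. Over the whole ring, the three forming and breaking bonds have made 61% of their change in bond order on average at the transition state. The calculation also gives a bond order of 1.20 for C5-C9. The charges in the ring include a charge of 0.35 e on C8 and a charge of -0.56 e on C9.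

Now to your question about height, and a convention is needed for that: energies are given in electronic energy at B3LYP-D3/TZVP in the gas phase, unless something else is named, and a barrier is counted from the reactant as the data set optimised it on its own. The energies are the RGD1 data set's own, at B3LYP-D3/TZVP; the set assigned the saddle point to this reaction with a trained classifier and reports no path followed from it at a DFT level; bond orders and charges are ours, at B3LYP-D3(BJ)/def2-SVP on the data set's geometries. The calculation gives a 75.0 kcal/mol barrier in electronic energy at B3LYP-D3/TZVP in the gas phase (above the reactant as the data set optimised it on its own). For the two sides it gives a reaction energy in electronic energy at B3LYP-D3/TZVP in the gas phase (between the molecules of the two sides, each as the data set optimised it on its own) that comes to 14.5 kcal/mol. For the way back there is a 60.5 kcal/mol reverse barrier in electronic energy at B3LYP-D3/TZVP in the gas phase (above the separate products, each as the data set optimised it on its own).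

That leaves the verdicts, item by item. On the barrier: the blind forecast of 52.0 kcal/mol for the barrier in electronic energy at B3LYP-D3/TZVP in the gas phase (above the reactant as the data set optimised it on its own) was 23.0 kcal/mol too low. On the new carbon-nitrogen bond: the blind forecast of 1.75 Å for C8-N3 at the transition state was 0.23 Å too long. On the old carbon-nitrogen bond: the forecast of 2.05 Å for C5-N3 was 0.32 Å too long. On the position of the saddle point: the blind forecast that the transition state would be central does not hold: the transition state is late.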